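Student: How high is the barrier when the formyl carbon of `C=C(C=O)/N=C(\C)O` shifts from one carbon to the other, and how close does a guess from the structures alone come?

Let us begin with what the forecaster could see, and what was hidden from it. It saw the two drawn structures, the reactant `C=[C:4](/[N:6]=[C:7](\C)O)[CH:2]=O` and the product `C=[C:4]=[N:6][C:7](C)(O)[CH:2]=O`, and it was told which bonds change. It saw no length, no bond order and no energy of the calculation.

The drawings themselves say this. In the reactant the formyl carbon C2 is bonded to C4, which also carries a terminal methylene group and the nitrogen N6. N6 is doubly bonded to C7, and C7 bears a methyl and a hydroxyl group. In the product C2 sits on C7. Between the two pictures C7-C2 forms and C4-C2 breaks. C4, N6, C7 and C2 make up a ring of four atoms at the saddle point. No bond to hydrogen changes.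

Now the reasoning of the forecaster. The forecaster pictured the migrating carbon bridging above N6, in partial contact with both carbons. It reasoned that such an arrangement would be demanding. The forecaster thought that the formyl group would have to give up its conjugation with the methylene group and the imine. It reasoned that the carbonyl could ease the shift somewhat by accepting electron density. The forecaster judged that the product should lie above the reactant, because a conjugated chain would be traded for a cumulated unit beside a saturated carbon. From these points the forecaster inferred its value for the barrier.

On the look of the transition state, the forecaster argued that a product lying above the reactant should give a late saddle point. It expected the new bond to C7 to be the shorter of the two partial bonds, and it expected the old bond to C4 to be the longer one.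

Next, what the calculation gives.

The saddle point and the energies are the RGD1 data set's: electronic energies at B3LYP-D3/TZVP in the gas phase, each side as the set optimised it. The set assigned the saddle point to this reaction with a trained classifier and reports no path followed from it at a DFT level. Bond orders (Wiberg, IAO basis) and IAO charges are ours, at B3LYP-D3(BJ)/def2-SVP on the set's geometries.

Geometry comes before energy. At the four-membered ring the calculation gives 1.98 Å for C7-C2 and 1.98 Å for C4-C2 at the transition state. The bond orders there are C7-C2 with a bond order of 0.38 and C4-C2 with a bond order of 0.41. On how far each has come: C7-C2 stands at 41% of its change in bond order, and C4-C2 stands at 60% of its change in bond order. For the pair, the two forming and breaking bonds have made 51% of their change in bond order on average. The two bonds to nitrogen appear as C4-N6 with a bond order of 1.38 and C7-N6 with a bond order of 1.23.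

Then the energies. The calculation gives a barrier above the reactant that comes to 78.4 kcal/mol. For the step as a whole it gives a reaction energy that comes to 15.1 kcal/mol. For the way back it gives a reverse barrier above the product that comes to 63.3 kcal/mol.

That leaves the verdicts, item by item. On the forming bond: the blind forecast of 1.95 Å for C7-C2 at the transition state is 0.03 Å shorter than the calculated value and counts as a hit. On the breaking bond: the forecast of 2.10 Å for C4-C2 is 0.12 Å longer than the calculated value and counts as a hit. On the position of the saddle point: the blind forecast that the transition state would be late does not hold: the transition state is central. On the height you asked about: the blind forecast of 41.0 kcal/mol for the barrier lies 37.4 kcal/mol under the calculated value.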